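Question: which bonds change in `O=[C:8]1[C@H:3]2[CH:1]=[C:2](Cl)[C@@H:11]([O:4]1)[CH:6]=[C:5]2c1cccs1>>O=[C:8]=[O:4].Cl[c:2]1[cH:1][cH:3][c:5](-c2cccs2)[cH:6][cH:11]1`, and how high is the barrier of this step? Chlorine sits on C2, and a thiophene ring, bonded through the carbon next to sulfur, sits on C5; C2 is bonded to C11, and C5 to C3. The carbonyl carbon C8 is bonded to C3, and the ring oxygen O4 to C11, so a lactone unit spans these two carbons.

The step drawn here, read from left to right, is a retro-Diels-Alder loss of carbon dioxide from the bicyclic adduct of a 2-pyrone and an alkyne.

C3 and C11 each bear one hydrogen, as do C1 and C6. In the reactant, C3 and C11 are the bridgeheads of the bicyclic skeleton, linked by three bridges of two atoms each: C1 and C2, joined by a double bond; C5 and C6, joined by a double bond; and C8 and O4, the lactone unit. Each pair of bridges makes a six-membered ring, three rings in all.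

Two bonds break, C3-C8 and C11-O4, and none forms. Every other change is a change of bond order. O4-C8 rises to a double bond, and C8 leaves with both its oxygens as carbon dioxide. C3-C1, C3-C5, C2-C11 and C11-C6, single as drawn, gain double-bond character. C1-C2 and C5-C6, double as drawn, give up double-bond character. The six carbons C1, C2, C11, C6, C5 and C3 make up the new benzene ring, with chlorine on C2, the thiophene ring on C5, para to it, and hydrogen on the other four. C3 and C11 are stereocentres as drawn; the benzene ring has none. The thiophene ring and the carbon-chlorine bond stand outside the bonds that change.

In this class one molecule passes through the saddle point; level, geometries and harmonic frequencies: B3LYP-D3(BJ)/def2-SVP; an ideal gas, 298.15 K, 1 atm; barriers count from the reactant at its lowest located minimum. Added here are the changes in zero-point energy and thermal enthalpy and the entropy term, which is minus the temperature times the change in entropy. The barrier goes from 15.2 kcal/mol in electronic energy to 13.3 kcal/mol in free energy: by -1.9 kcal/mol. One molecule keeps its translation and nearly all its rotation: the entropy term alone comes to -0.2 kcal/mol. 163 reactions of the class are counted: their median correction is -1.9 kcal/mol, and four of five run from -2.2 kcal/mol to -1.5 kcal/mol; here it lies inside that range. A margin of 0.4 kcal/mol around the electronic barrier less 1.9 kcal/mol took in at least four in five of these reactions: keep it for a further reaction. 15.2 kcal/mol less 1.9 kcal/mol leaves 13.3 kcal/mol; computed: 13.3 kcal/mol; the gap, 0.0 kcal/mol, lies inside the margin.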